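`F[B-:7](F)([CH2:5][CH:2]=[CH2:3])[N+:8](Cc1ccccc1)=[CH2:9]`

C3-C9 has to form and C5-B7 has to break in `F[B-:7](F)([CH2:5][CH:2]=[CH2:3])[N+:8](Cc1ccccc1)=[CH2:9]>>F[B:7](F)[N:8](Cc1ccccc1)[CH2:9][CH2:3][CH:2]=[CH2:5]`. As drawn, from left to right, this step is a transfer of the allyl group from boron to the imine carbon within the adduct of an allylborane with an imine, over a ring of six, giving an aminoborane.

What else changes between the two drawings? On the left, the allyl group hangs on B7 through C5, and its double bond lies between C2 and C3. On the right, C3-C2 drops to a single bond and C2-C5 rises to a double bond. The allyl group now stands on C9 through C3, its other end. N8-C9 drops to a single bond. B7 carries a formal negative charge and N8 a formal positive one on the left, and the right-hand structure shows neither charge. B7 stays bonded to N8 and to its two fluorines, and N8 keeps its benzyl group.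

Which atoms make up the ring of this transfer? Walking along the drawn bonds from C3 gives C2, C5, B7, N8 and C9, and C3-C9 closes the walk. In the calculation, the reacting atoms at the transition state form a ring of six atoms, in the chair shape.

How high is the saddle point, and what does the word barrier mean for it? One saddle point can carry several numbers, each of them correct. The convention therefore comes in front of the first of them. Energies are given in electronic energy at ωB97M-V/def2-TZVP//B3LYP-D3(BJ)/def2-SVP in the gas phase and a barrier is counted from the reactant at its lowest located minimum, unless something else is named. The step carries a 9.5 kcal/mol barrier above the reactant at its lowest located minimum, in electronic energy at ωB97M-V/def2-TZVP//B3LYP-D3(BJ)/def2-SVP in the gas phase.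

What becomes of that number when the structures stay and the method changes? Level after level on the same structures (the saddle point and the minima on both sides, from B3LYP-D3(BJ)/def2-SVP), the barrier in electronic energy above the reactant at its lowest located minimum in the gas phase reads 5.8 kcal/mol at B3LYP-D3(BJ)/def2-SVP, 6.5 kcal/mol at B3LYP/6-31G(d), 5.0 kcal/mol at B3LYP-D3(BJ)/6-31G(d), 6.8 kcal/mol at M06-2X/6-31G(d) and 9.5 kcal/mol at ωB97M-V/def2-TZVP.

How do these entries stand against the level of the geometries themselves? For the first of two such pairs, from B3LYP-D3(BJ)/def2-SVP to B3LYP/6-31G(d)//B3LYP-D3(BJ)/def2-SVP the barrier, counted from the reactant at its lowest located minimum, moves by 0.7 kcal/mol: the two values count as about the same; both barriers are in electronic energy in the gas phase. For the second pair, from B3LYP-D3(BJ)/def2-SVP to B3LYP-D3(BJ)/6-31G(d)//B3LYP-D3(BJ)/def2-SVP the barrier, counted from the reactant at its lowest located minimum, moves by 0.8 kcal/mol: the two values count as about the same; both barriers are in electronic energy in the gas phase.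

What happens to the barrier when a continuum surrounds the molecule? Here the calculation offers three cases. In the opening case, at B3LYP-D3(BJ)/def2-SVP, in electronic energy, a conductor-like polarizable continuum model of acetonitrile in place of the gas phase raises the barrier, counted from the reactant at its lowest located minimum, by 2.2 kcal/mol. A second model of that solvent enters next: at B3LYP-D3(BJ)/def2-SVP, in electronic energy, the SMD (solvation model based on density) continuum model of acetonitrile in place of the gas phase raises the barrier, counted from the reactant at its lowest located minimum, by 2.3 kcal/mol. The third case changes the solvent: at B3LYP-D3(BJ)/def2-SVP, in electronic energy, a conductor-like polarizable continuum model of toluene in place of the gas phase raises the barrier, counted from the reactant at its lowest located minimum, by 1.2 kcal/mol.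

Where does the step lead? Its end is the neutral aminoborane on the right of the drawing, and the open question is where that minimum lies against the start. The step has a reaction energy that comes to -24.5 kcal/mol between the minima at the two ends of the path, in electronic energy at B3LYP-D3(BJ)/def2-SVP in the gas phase. It also has a reaction energy that comes to -25.0 kcal/mol between the minima at the two ends of the path, in electronic energy at ωB97M-V/def2-TZVP//B3LYP-D3(BJ)/def2-SVP in the gas phase.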